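In the reaction `C[C@H:6]1[S:2][CH:8]=[C:3]1F>>C/[CH:6]=[C:3](\F)[CH:8]=[S:2]`, C6 carries a methyl group and a hydrogen, its ring neighbour C3 carries a fluorine, and C8 carries a hydrogen. The step drawn here, read from left to right, is a four-electron ring opening of a 2H-thiete. The reactant is a four-membered ring made of the sulfur atom S2 and the carbons C6, C3 and C8. S2 is joined by single bonds to C6 and C8, a double bond links C8 and C3, and a single bond links C3 and C6. C6 is a stereocentre, the one saturated carbon of the ring. One bond breaks, S2-C6, and the ring opens there. C3-C6 rises to a double bond, S2-C8 rises to a double bond, and C8-C3 drops to a single bond. In the open-chain product, S2 is a terminal thiocarbonyl sulfur bonded to C8 alone, and C6 is an alkene carbon bearing the methyl group and a hydrogen, its stereocentre gone. Both barriers start from the reactant at its lowest located minimum; B3LYP-D3(BJ)/def2-SVP is the level of geometries, harmonic frequencies and energies alike; the gas is ideal, 1 atm, 298.15 K; in this class one molecule passes through the saddle point. A Gibbs free energy of activation adds to the electronic barrier the changes in zero-point energy, thermal enthalpy and, times minus the temperature, entropy. The correction of -2.0 kcal/mol carries this step's electronic barrier, 22.6 kcal/mol, to the barrier in free energy, 20.6 kcal/mol. -0.6 kcal/mol is the entropy term by itself: translation and nearly all rotation of the single molecule carry through to the saddle point unchanged. With 106 of the class's steps counted the median correction is -1.2 kcal/mol; four in five range from -1.9 kcal/mol to -0.5 kcal/mol; the step told here lies under that range. Once 1.2 kcal/mol was taken off, the electronic barrier came within the margin, 0.7 kcal/mol, of the barrier in free energy in at least four of five counted steps; estimate a further step likewise. The rule's answer for this step is 21.4 kcal/mol, the calculated barrier 20.6 kcal/mol; they part by 0.8 kcal/mol: outside the margin.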